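`C[C:6]#[N+:7][O-:8].C[C:5](F)=[CH2:3]>>C[C:6]1=[N:7][O:8][C@@:5](C)(F)[CH2:3]1`

`Fc1ccc([C:6]#[N+:7][O-:8])cc1.C[C:5](F)=[CH2:3]>>C[C@:5]1(F)[O:8][N:7]=[C:6](c2ccc(F)cc2)[CH2:3]1`

Taken from left to right as drawn, the one reaction is a 1,3-dipolar cycloaddition of a nitrile oxide to an alkene and so is the other.

One group is changed between the two drawings: the methyl group on C6 of the methyl member is a 4-fluorophenyl group in the 4-fluorophenyl member. On the left-hand side, each reaction has two molecules. One is the nitrile oxide, with C6 triple-bonded to N7, a positive charge on N7 and a negative charge on O8. The other is the same alkene in both reactions: C3 is a methylene end, double-bonded to C5, and C5 carries a fluorine and a methyl group. On the right-hand side, each reaction has one molecule, a five-membered ring of C6, N7, O8, C5 and C3, with the formal charges gone. C6-C3 and O8-C5 are the new bonds that close it. C6-N7 drops to a double bond, and C3-C5 drops to a single bond. The changed group is bonded directly to C6 on both sides: to the nitrile oxide carbon on the left, to a ring carbon on the right. C6 is an atom whose bonds change. In the 4-fluorophenyl member, the fluorine of that group is further off, at the benzene ring position opposite the carbon attached to C6.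

The structures of reactants and products were optimised once, at B3LYP-D3(BJ)/def2-SVP, and their harmonic frequencies come from that level too; both reaction energies are defined alike: the difference between the separate, relaxed molecules of the two sides, with the left-hand side subtracted; neither the level nor the medium changes: each number is a reaction energy at B3LYP-D3(BJ)/def2-SVP in the gas phase; a difference of 1.0 kcal/mol or less is too close to call; above that, the lower reaction energy is the more negative or less positive one; the conditions behind a free energy are an ideal gas at 1 atm for each molecule, and 298.15 K; where two molecules become one, the free motion of two is traded for vibration in one, and the entropy so lost puts the reaction energy in free energy above the electronic one.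

In electronic energy, -49.8 kcal/mol is computed as the reaction energy of the methyl member, -51.0 kcal/mol as that of the 4-fluorophenyl member: the 4-fluorophenyl member is lower in reaction energy by 1.2 kcal/mol.

The reaction energies in free energy are -33.2 kcal/mol (the methyl member) and -33.8 kcal/mol (the 4-fluorophenyl member); the two differ by 0.6 kcal/mol: too close to call.

The difference, the 4-fluorophenyl member's reaction energy less the methyl member's, is what a formal exchange would cost or give: the 4-fluorophenyl member's reaction forwards together with the methyl member's backwards.

On going from electronic energy to free energy the reaction energy of the methyl member shifts by +16.6 kcal/mol, the one of the 4-fluorophenyl member by +17.2 kcal/mol; the difference was -1.2 kcal/mol and becomes -0.6 kcal/mol: a change of 0.6 kcal/mol.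

The count for this class covers 865 pairs built from 961 reactions: the median sizes are 17.2 kcal/mol for the shift of a reaction energy and 0.5 kcal/mol for the change of a difference; in eight pairs out of ten the change stays at 1.0 kcal/mol or less; 624 pairs can be ranked in electronic energy, and in free energy the ranking is unchanged in 553, reversed in none and lost, as too close, in 71; this pair is part of that count.

For a pair of the class that was not counted, the difference in electronic energy is kept as the estimate in free energy, with 1.0 kcal/mol either way covering eight cases out of ten; the lower member stays the lower in 553 of 624 pairs that can be ranked; single reaction energies are shifted at least twice as much, 17.2 kcal/mol against 0.5 kcal/mol in the median; the 1.0 kcal/mol reflects how the differences scatter, not how accurate the harmonic treatment is.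

This pair's own difference changes by 0.6 kcal/mol between the two settings, within the rule's 1.0 kcal/mol; in electronic energy the lower reaction energy belongs to the 4-fluorophenyl member; in free energy the call is too close.

How often such an estimate holds was counted on some computed cases of the class; for further cases it may hold less often.

On the same geometries the more reliable ωB97M-V/def2-TZVP gives electronic reaction energies of -57.0 kcal/mol for the methyl member and -58.1 kcal/mol for the 4-fluorophenyl member.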